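`C[C:1](=O)[O:4]/[C:9](C)=[N:2]/C1OCCO1`

Look at what is drawn on C1, O4, C9 and N2 in `C[C:1](=O)[O:4]/[C:9](C)=[N:2]/C1OCCO1>>C[C:1](=O)[N:2](C1OCCO1)[C:9](C)=[O:4]`: a methyl group on C1, another methyl group on C9, and on N2 a ring, attached through one ring carbon. The step drawn here, read from left to right, is a Mumm rearrangement.

What is that ring? It is a dioxolane ring of five members, three carbons and two oxygens, and the carbon bonded to N2 stands between the two oxygens.

Now read along the chain of the reactant, `C[C:1](=O)[O:4]/[C:9](C)=[N:2]/C1OCCO1`. C1 is a carbonyl carbon: it holds its own double-bonded oxygen, its methyl group and O4. O4 is the bridge, bonded to C1 on one side and to C9 on the other. C9 holds its methyl group, O4 and a double bond to N2. N2 has two neighbours, C9 and the ring carbon.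

Which bonds change? N2-C1 forms and O4-C1 breaks: the acetyl group, C1 with its oxygen and methyl group, passes from O4 to N2. C9-O4 rises to a double bond, and C9-N2 drops to a single bond. Does anything enter or leave? Nothing does: reactant and product are isomers, and the dioxolane ring stays on N2 as drawn.

What is new in the product, `C[C:1](=O)[N:2]([C:9](C)=[O:4])C1OCCO1`? N2 now bears three carbons: C1, C9 and the ring carbon. O4 is now a carbonyl oxygen on C9, and you have two acetyl groups on one nitrogen.

Gas phase, electronic energies, barriers from the reactant at its lowest located minimum; the geometries come from B3LYP-D3(BJ)/def2-SVP. From B3LYP-D3(BJ)/def2-SVP to ωB97M-V/def2-TZVP this step's barrier goes from 16.2 kcal/mol to 18.3 kcal/mol: by +2.1 kcal/mol. That move has a median of +1.9 kcal/mol in its class (52 steps computed alike) and runs from +0.8 kcal/mol to +2.8 kcal/mol in eight of ten: this step lies inside that span. A next step of this class computed alike: its barrier at B3LYP-D3(BJ)/def2-SVP plus the class's median, give or take 1.1 kcal/mol, is what to expect at ωB97M-V/def2-TZVP: it held in eight of ten or more of these steps. On this step itself 16.2 kcal/mol with the median added gives 18.1 kcal/mol, 0.2 kcal/mol from the 18.3 kcal/mol at ωB97M-V/def2-TZVP: within that allowance; without the median added the miss is 2.1 kcal/mol; this step is one of the 52 steps counted.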